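What lies on each side of `FC(F)(F)S[C:6]([O:2][CH2:7][CH:9]=[CH2:4])=[S:1]>>FC(F)(F)S[C:6](=[O:2])[S:1][CH2:4][CH:9]=[CH2:7]`, and what becomes of the bonds S1-C4 and O2-C7? As drawn, from left to right, this step is a [3,3] rearrangement of an O-allylic thiono compound to the S-allylic thiolo compound, drawn as one step. The bond S1-C4 has to be made and the bond O2-C7 has to be broken. In the reactant, C6 is the central carbon: it is double-bonded to S1 and single-bonded to O2, and its third partner is a sulfur atom carrying a trifluoromethyl group. O2 bears an allyl chain: C7 is its methylene carbon on oxygen, C9 its middle carbon with one hydrogen, and C4 its methylene end, double-bonded to C9. In the product, C6 is double-bonded to O2 and single-bonded to S1. S1 now bears the allyl chain at C4, a methylene carbon, and C7 is the methylene end, double-bonded to C9. C6-O2 rises to a double bond and S1-C6 drops to a single bond. C7-C9 rises to a double bond and C9-C4 drops to a single bond. S1, C6, O2, C7, C9 and C4 are the reacting atoms, and at the transition state they form a ring of six atoms in the chair shape. The comparison is of electronic energies in the gas phase; the geometries come from B3LYP-D3(BJ)/def2-SVP and stay the same at both levels; reaction energies are differences between the reactant and the product, each at its lowest located minimum. This step's reaction energy is -13.2 kcal/mol at B3LYP-D3(BJ)/def2-SVP and -14.5 kcal/mol at ωB97M-V/def2-TZVP: the reaction energy shifts by -1.3 kcal/mol. For this class (344 counted steps), the median shift is -1.3 kcal/mol, with eight of ten between -1.9 kcal/mol and -0.8 kcal/mol; this step is among those counted and lies inside that span. For a further step in this class, the class's rule gives its reaction energy at ωB97M-V/def2-TZVP as the one at B3LYP-D3(BJ)/def2-SVP less 1.3 kcal/mol; the margin is 0.6 kcal/mol (how far the span above reaches from its median); the margin is on the shift between the two levels alone, not on how accurate either level is. Worked on this step, -13.2 kcal/mol less 1.3 kcal/mol makes -14.5 kcal/mol: the value at ωB97M-V/def2-TZVP, to the tenth.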